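Take the drawing first: `[N-:1]=[N+:6]=[O:2].C[C:5](C)=[CH:4]C(=O)C(F)(F)F>>C[C:5]1(C)[O:2][N:6]=[N:1][C@@H:4]1C(=O)C(F)(F)F`. C5 carries two methyl groups, and C4 carries one hydrogen and the trifluoroacetyl group. The nitrous oxide brings O2 and N1 at its two ends, with N6 between them. As drawn, from left to right, this step is a 1,3-dipolar cycloaddition of nitrous oxide to an alkene. As drawn, O2-C5 forms and N1-C4 forms. C5-C4 drops to a single bond, and O2-N6 drops to a single bond. The product is a five-membered ring.

From these structures alone, what would the step cost? The forecaster reasoned that nitrous oxide must bend out of its linear shape on the way to the ring. It reasoned that this bending would cost the molecule stabilization. The forecaster expected the trifluoroacetyl group to help N1 begin bonding to C4. For the product the forecaster reasoned that two new sigma bonds would be gained at the expense of the carbon-carbon pi bond and part of the delocalization of the nitrous oxide. It expected the two methyl groups and the trifluoroacetyl group to leave the step downhill.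

How high is the climb? Energies are given in electronic energy at ωB97M-V/def2-TZVP//B3LYP-D3(BJ)/def2-SVP in the gas phase and a barrier is counted from the separated molecules, unless something else is named. The calculation gives a 29.0 kcal/mol barrier in electronic energy above the separated molecules at ωB97M-V/def2-TZVP//B3LYP-D3(BJ)/def2-SVP in the gas phase. The blind forecast of 28.0 kcal/mol for the barrier in electronic energy above the separated molecules at ωB97M-V/def2-TZVP//B3LYP-D3(BJ)/def2-SVP in the gas phase came out 1.0 kcal/mol too low, which counts as a hit. The saddle point is s-cis, with the oxygen of the non-reacting carbonyl group on C4 on the same side of its bond to C4 as the double bond C5-C4, and the reacting atoms form a ring of five atoms.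

That bare figure is only one way to quote the same saddle point. The first correction leaves a 29.9 kcal/mol barrier in electronic energy with zero-point energy above the separated molecules at ωB97M-V/def2-TZVP//B3LYP-D3(BJ)/def2-SVP in the gas phase. Then comes a 29.0 kcal/mol barrier in enthalpy above the separated molecules at ωB97M-V/def2-TZVP//B3LYP-D3(BJ)/def2-SVP in the gas phase. Free energy follows, with a 41.8 kcal/mol barrier in free energy (harmonic, 1 atm) above the separated molecules at ωB97M-V/def2-TZVP//B3LYP-D3(BJ)/def2-SVP in the gas phase. The low-mode treatment gives a 41.8 kcal/mol barrier in free energy (low modes after Grimme, 1 atm) above the separated molecules at ωB97M-V/def2-TZVP//B3LYP-D3(BJ)/def2-SVP in the gas phase. The standard state of a free energy for dissolved molecules is the fixed concentration to which every species is referred, in place of a fixed gas pressure. On that footing the saddle point shows a 39.9 kcal/mol barrier in free energy (low modes after Grimme, 1 M) above the separated molecules at ωB97M-V/def2-TZVP//B3LYP-D3(BJ)/def2-SVP in the gas phase.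

Now the zero of the count. At the reactant end of the path the two partners sit as a complex. Move the zero there and the saddle point carries a 32.3 kcal/mol barrier in electronic energy above the complex of the two partners at ωB97M-V/def2-TZVP//B3LYP-D3(BJ)/def2-SVP in the gas phase. The free-energy count from that place comes to a 34.8 kcal/mol barrier in free energy (low modes after Grimme, 1 M) above the complex of the two partners at ωB97M-V/def2-TZVP//B3LYP-D3(BJ)/def2-SVP in the gas phase. Counted from the complex of the two partners the barrier in electronic energy at B3LYP-D3(BJ)/def2-SVP in the gas phase is 4.7 kcal/mol higher than counted from the separated molecules. Keep basis-set superposition in mind: with a double-zeta basis, partners that sit close use each other's basis functions, so the complex and the saddle point both come out a few kcal/mol too low relative to the separated molecules.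

Where does the step lead? The step has a reaction energy that comes to -5.6 kcal/mol in electronic energy between the separate, relaxed molecules of the two sides at ωB97M-V/def2-TZVP//B3LYP-D3(BJ)/def2-SVP in the gas phase. The blind forecast of -13.0 kcal/mol for the reaction energy in electronic energy between the separate, relaxed molecules of the two sides at ωB97M-V/def2-TZVP//B3LYP-D3(BJ)/def2-SVP in the gas phase came out 7.4 kcal/mol too low. The path has a reaction energy that comes to -2.3 kcal/mol in electronic energy between the minima at the two ends of the path at ωB97M-V/def2-TZVP//B3LYP-D3(BJ)/def2-SVP in the gas phase. The path also has a reaction energy that comes to 4.9 kcal/mol in electronic energy between the minima at the two ends of the path at B3LYP-D3(BJ)/def2-SVP in the gas phase.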